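`F/[CH:9]=[CH:4]/[CH2:1][Si:7](F)(F)F>>F[C@H:9]([CH:4]=[CH2:1])[Si:7](F)(F)F`

`FC(F)(F)c1cccc(/[CH:9]=[CH:4]/[CH2:1][Si:7](F)(F)F)c1>>FC(F)(F)c1cccc([C@@H:9]([CH:4]=[CH2:1])[Si:7](F)(F)F)c1`

Each of the two reactions drawn here, read from left to right, is a 1,3-silyl shift of an allylsilane.

The single change between the two structures is the group on C9: a fluorine atom in the fluoro member, a substituted phenyl ring in the 3-(trifluoromethyl)phenyl member. Note to self: C9 is itself a reacting atom, as it gains the bond to silicon, so the varied group stands directly on the site of bond formation. In the 3-(trifluoromethyl)phenyl member, one ring carbon is joined to C9, and the trifluoromethyl group stands at the ring's meta position, further off from the reacting atoms. Everything else is drawn the same in both members.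

Each starting molecule is an allylsilane. C1 is a methylene carbon joined to Si7 and C4, C4 is double-bonded to C9, and C9 carries one hydrogen and the varied group. Si7 carries three fluorines, and these stay on silicon throughout. In both reactions, Si7-C9 forms and Si7-C1 breaks, which puts the silicon at the other end of the three-carbon chain. In the same step, C4-C9 drops to a single bond and C1-C4 rises to a double bond.

Each product has a terminal vinyl group made of C1 and C4, attached to C9. C9 is now a stereocentre bearing hydrogen, Si7, C4 and the varied group, so silicon and the varied group share one carbon.

No lower barrier is named where the two lie within 1.0 kcal/mol; no structure is optimised anew for either level: the geometries are those of B3LYP-D3(BJ)/def2-SVP; the zero of both barriers is the reactant at its lowest located minimum; every barrier below is an electronic energy in the gas phase.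

For the fluoro member the barrier at B3LYP-D3(BJ)/def2-SVP is 53.6 kcal/mol, for the 3-(trifluoromethyl)phenyl member it is 47.1 kcal/mol: the 3-(trifluoromethyl)phenyl member has the lower barrier, by 6.5 kcal/mol.

The barriers at B3LYP-D3(BJ)/def2-TZVP are 55.4 kcal/mol for the fluoro member and 49.7 kcal/mol for the 3-(trifluoromethyl)phenyl member: the two lie 5.7 kcal/mol apart, and the 3-(trifluoromethyl)phenyl member has the lower barrier.

The fluoro member's barrier moves by +1.8 kcal/mol from B3LYP-D3(BJ)/def2-SVP to B3LYP-D3(BJ)/def2-TZVP, the 3-(trifluoromethyl)phenyl member's by +2.6 kcal/mol; the gap, the 3-(trifluoromethyl)phenyl member's barrier less the fluoro member's, goes from -6.5 kcal/mol to -5.7 kcal/mol: a move of 0.8 kcal/mol.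

Among 257 counted pairs that 198 reactions of the class form, a single barrier moves by a median of 1.3 kcal/mol, the gap of a pair by a median of 0.1 kcal/mol, signs left aside; eight of ten gaps stay within 0.4 kcal/mol; among the 166 pairs with a called gap at B3LYP-D3(BJ)/def2-SVP the order is the same at B3LYP-D3(BJ)/def2-TZVP for 157, the other way round for none and too close to call for 9; this pair is one of those counted.

Where a further pair of the class comes in, take the gap at B3LYP-D3(BJ)/def2-SVP as the estimate of the gap at B3LYP-D3(BJ)/def2-TZVP, usually to within 0.4 kcal/mol; a barrier by itself moves by 1.3 kcal/mol in the median, at least twice as far as a gap (0.1 kcal/mol); none of these numbers says how accurate either level is.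

Here the gap moves by 0.8 kcal/mol, which is beyond the allowance of 0.4 kcal/mol; the 3-(trifluoromethyl)phenyl member has the lower barrier at B3LYP-D3(BJ)/def2-SVP and at B3LYP-D3(BJ)/def2-TZVP alike: the order holds.

How often such an estimate holds was counted on some computed cases of the class; for further cases it may hold less often.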